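The step on the page is `C#C[CH2:4][NH:6][CH:1]=O>>[H]/[N:6]=[CH:4]/C#C.O=[CH2:1]`. The forecaster thought first of a fragmentation, with one molecule throwing off formaldehyde. Reading the drawing atom by atom, H4 leaves C4 and ends up on C1, C1-N6 breaks, and N6-C4 rises to a double bond beside the triple bond. The reacting atoms H4, C4, N6 and C1 make a ring of four atoms at the transition state.

The forecaster reasoned that H4 would have to bridge two carbons held close by the short C1-N6 bond. The forecaster argued that overlap in such a bridge should be poor and that the barrier would pay for it. The forecaster expected the alkynyl group on C4 to ease the departure of H4 somewhat. The forecaster reasoned that the amide link should be stronger than an ordinary one and should add to the cost as it broke. The forecaster weighed these points into a single figure for the barrier. The forecaster pictured a transition state with C1-N6 stretched, C4-H4 partly broken and H4 shared between the two carbons. The forecaster judged bond breaking and bond forming to be in balance, and that would make the transition state central.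

Now to the calculation. What follows is electronic energy at ωB97M-V/def2-TZVP on geometries from B3LYP-D3(BJ)/def2-SVP in the gas phase wherever nothing else is named, with each barrier counted from the minimum at the reactant end of the path. Across the whole step it arrives at a reaction energy in electronic energy between the minima at the two ends of the path at ωB97M-V/def2-TZVP//B3LYP-D3(BJ)/def2-SVP in the gas phase that comes to 38.8 kcal/mol. The climb comes out as a 92.7 kcal/mol barrier in electronic energy above the minimum at the reactant end of the path at ωB97M-V/def2-TZVP//B3LYP-D3(BJ)/def2-SVP in the gas phase. The blind forecast of 68.0 kcal/mol for the barrier in electronic energy above the minimum at the reactant end of the path at ωB97M-V/def2-TZVP//B3LYP-D3(BJ)/def2-SVP in the gas phase lies 24.7 kcal/mol under the calculated value.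

Next comes the geometry of the top of that climb. The carbon taking up the hydrogen has a C1-H4 distance of 1.29 Å at the transition state, on the way to a C1-H4 distance of 1.12 Å at the product end of the path. The carbon giving the hydrogen up starts with a C4-H4 distance of 1.10 Å at the reactant end of the path and arrives at a C4-H4 distance of 1.72 Å at the transition state. For this bond, the forecast of 1.35 Å for C4-H4 is 0.37 Å shorter than the calculated value. The amide link begins with a C1-N6 distance of 1.36 Å at the reactant end of the path, and the optimised structure has a C1-N6 distance of 1.61 Å at the transition state. The forecast of 1.95 Å for C1-N6 is 0.34 Å longer than the calculated value.

Lengths tell where the atoms sit, and a second measure comes in now. By bond order is meant the Wiberg bond order in the IAO basis, by charge the IAO charge, at B3LYP-D3(BJ)/def2-SVP. The structure at the top carries C1-H4 with a bond order of 0.59 at the transition state, C4-H4 with a bond order of 0.22 and C1-N6 with a bond order of 0.72. Between the nitrogen and its carbon partner stands N6-C4 with a bond order of 1.25. Set against the two ends of the path, C1-H4 has covered 64% of the way to its product bond order. In the same way, C4-H4 has covered 75% of the way to its product bond order, and C1-N6 has covered 42% of the way to its product bond order. Along the path the bonds change in one stage, and along the path C4-H4 and C1-H4 change together. On average the three forming and breaking bonds stand at 61% of their change in bond order at the transition state, with a synchronicity of 0.85 at the transition state. On the look of the transition state, the blind forecast that the transition state would be central does not hold: this is a late transition state.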